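`F[C:3]([CH:5]=[CH2:4])=[CH2:2].CC1(C)CC(C)(C)[C:8]1=[S:9]>>CC1(C)CC(C)(C)[C:8]12[CH2:4][CH:5]=[C:3](F)[CH2:2][S:9]2`

`Br[C:3]([CH:5]=[CH2:4])=[CH2:2].CC1(C)CC(C)(C)[C:8]1=[S:9]>>CC1(C)CC(C)(C)[C:8]12[CH2:4][CH:5]=[C:3](Br)[CH2:2][S:9]2`

The two reactions drawn here belong to one class: read from left to right, each is a hetero-Diels-Alder reaction of a diene with a thiocarbonyl compound.

What stays the same in both reactions is the thiocarbonyl partner and the way the new bonds connect the atoms. This partner is a four-membered carbon ring bearing a carbon-sulfur double bond on one ring carbon, and the two ring carbons flanking that position each carry two methyl groups. The thiocarbonyl carbon is C8 and its sulfur is S9. The other partner, in both the fluoro member and the bromo member, is a diene whose four carbons run C2, C3, C5, C4 along the chain, with C2 and C4 as its methylene ends. In each reaction C4-C8 forms and C2-S9 forms, and no bond breaks. C8-S9 drops to a single bond, as do C3-C2 and C4-C5, while C5-C3 rises to a double bond. One group is changed: the fluoro member has fluorine on C3, and the bromo member has bromine there. C3 is an inner carbon of the diene; it takes part in neither new bond and is bonded directly to C2, which gains the bond to sulfur. Each product is a spirocycle. Its new ring has six members, one of them sulfur, and shares one carbon with the four-membered ring. C8 is that shared carbon. The halogen remains on C3, at the ring double bond.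

A barrier means, for both members, the height above the separated molecules; both kinds of energy rest on the geometries computed at B3LYP-D3(BJ)/def2-SVP, and the harmonic frequencies are computed there too; two barriers that lie 1.0 kcal/mol or less apart count as too close to call; the barriers are given at B3LYP-D3(BJ)/def2-SVP, in the gas phase, all of them; a zero-point-corrected energy holds the electronic energy and the zero-point energy of the harmonic vibrations.

The barriers in electronic energy are 15.3 kcal/mol for the fluoro member and 13.5 kcal/mol for the bromo member; between the two lies a gap of 1.8 kcal/mol, the bromo member being the lower.

In the zero-point-corrected energy the barrier is 16.9 kcal/mol for the fluoro member and 15.1 kcal/mol for the bromo member; the bromo member's is the lower by 1.8 kcal/mol.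

From electronic energy to the zero-point-corrected energy the fluoro member's barrier moves by +1.6 kcal/mol and the bromo member's by +1.6 kcal/mol: taken as the bromo member's barrier less the fluoro member's, the gap is -1.8 kcal/mol before the change and after, the same to the tenth.

Across 80 counted pairs of 107 reactions in this class, the median size of a barrier's move is 1.3 kcal/mol, that of a gap's move 0.1 kcal/mol; 0.3 kcal/mol or less is the move of eight gaps in ten; of the 57 pairs whose gap is called in electronic energy, the order in the zero-point-corrected energy is the same in 57, the reverse in none and too close to call in none; this pair is one of those counted.

Where a further pair of the class comes in, carry the gap over from electronic energy to the zero-point-corrected energy unchanged and allow 0.3 kcal/mol, which covers eight cases of ten; the barriers themselves move at least twice as far: 1.3 kcal/mol in the median against 0.1 kcal/mol; the 0.3 kcal/mol comes from the spread of the gaps' moves and says nothing of the error of the harmonic treatment.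

This pair's gap moves by 0.0 kcal/mol, within the allowance of 0.3 kcal/mol; the pair's order holds: the bromo member has the lower barrier in electronic energy and in the zero-point-corrected energy.

How often such an estimate holds was counted on some computed cases of the class; for further cases it may hold less often.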